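At the reactant end of the path the drawing holds two separate molecules, and the labels mark the four carbons that react: `O=[C:9]=[C:1](F)F.COC(OC)[C:4]#[C:8]C>>COC(OC)[C:4]1=[C:8](C)[C:1](F)(F)[C:9]1=O`. The step drawn here, read from left to right, is a [2+2] cycloaddition of a ketene with an alkyne to a cyclobutenone.

The ketene is `O=[C:9]=[C:1](F)F`. Its central carbon C9 carries the oxygen and is double-bonded to C1, and C1 carries the two fluorine atoms. The alkyne is `COC(OC)[C:4]#[C:8]C`. A triple bond joins C4 and C8. C8 carries a methyl group, and C4 carries a carbon with two methoxy groups and one hydrogen.

Two bonds form, C1-C8 and C9-C4. Each joins a carbon of the ketene to a carbon of the alkyne: C1 goes to the methyl-bearing C8, and C9 goes to C4. The product as drawn is `COC(OC)[C:4]1=[C:8](C)[C:1](F)(F)[C:9]1=O`, and it has a four-membered ring. The atoms of that ring run C1, C8, C4, C9 and back to C1. In the drawing C1-C9 is a single bond and C4-C8 is a double bond, the oxygen stays on C9, and the fluorine atoms stay on C1.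

For the energies along this path, unless something else is named, an energy here is an electronic energy at B3LYP-D3(BJ)/def2-SVP in the gas phase and a barrier is counted from the complex of the two partners. For the bonds, by bond order is meant the Wiberg bond order in the IAO basis.

Where on the path does the transition state lie? The transition state is reached at 16% of the stretch of the path in which the bonds change.

How high is that transition state? The calculation gives a 7.6 kcal/mol barrier in electronic energy above the complex of the two partners at B3LYP-D3(BJ)/def2-SVP in the gas phase. Right beside it stands a 9.7 kcal/mol barrier in electronic energy above the complex of the two partners at ωB97M-V/def2-TZVP//B3LYP-D3(BJ)/def2-SVP in the gas phase.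

How far have the two forming bonds changed at the transition state? The two forming bonds have made 20% of their change in bond order at the transition state, on average: by that measure (under 40% early, over 60% late) it is early; where it lies on the way, in per cent of the stretch, is another measure.

Do C9-C4 and C1-C8 change together or one after the other? Along the path C9-C4 changes before C1-C8.

At which point of the stretch does each of these two bonds reach the midpoint of its change? C9-C4 reaches half of its change at 20% of the stretch of the path in which the bonds change, and C1-C8 reaches half of its change at 67% of that stretch.

Now the lengths of C1-C8 and C9-C4, with their bond orders: the point at 50% of the stretch of the path in which the bonds change has an electronic energy at B3LYP-D3(BJ)/def2-SVP in the gas phase of 1.7 kcal/mol above the complex of the two partners, with 2.54 Å for C1-C8 (bond order 0.30), 1.56 Å for C9-C4 (0.79).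

The four ring atoms to watch remain C1, C8, C4 and C9. Then C1-C8 and C9-C4 once more: the point at 98% of that stretch has an energy of -32.3 kcal/mol, with 1.66 Å for C1-C8 (bond order 0.88), 1.48 Å for C9-C4 (0.98).

At 98% of that stretch the path is not yet at its end: the energy there lies 35.3 kcal/mol above the minimum at the product end of the path. The step as a whole comes out with a -67.6 kcal/mol reaction energy in electronic energy between the minima at the two ends of the path at B3LYP-D3(BJ)/def2-SVP in the gas phase.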